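The bonds to be made and broken stand in the labelled reaction `C[C:8]1(C)[CH2:5][O:1][C@H:2]1O>>C[C:8](C)=[CH:2]O.[O:1]=[CH2:5]`. In this step a carbon-carbon bond breaks, a carbon-oxygen bond breaks, a carbon-carbon single bond becomes a double bond and a carbon-oxygen single bond becomes a double bond; the steps of its class, steps that start from one molecule, taken from two public data sets and computed anew, all share this pattern of bonds between the same elements. In the steps of one class the same bonds change and the same ones share an atom; the members have at most 9 non-hydrogen atoms. C8-C5 and C2-O1 are the two bonds that break, while C8-C2 and C5-O1, single bonds in the reactant, each rise to a double bond. The reactant is an oxetane: a saturated ring of four atoms, with O1 as its one oxygen, bonded to C5 and C2, and C8 bonded to the same two atoms. C8 is a quaternary carbon and bears two methyl groups. C5 is a methylene carbon. C2 is a hemiacetal carbon: besides O1 and C8 it bears a hydroxyl group and one hydrogen, and it is drawn with a defined configuration. The two bonds that break share no atom. The reacting atoms form a ring of four atoms at the saddle point. One molecule gives two: the enol `C[C:8](C)=[CH:2]O`, new by its double bond C8-C2, with the two methyl groups on C8 and the hydroxyl group and a hydrogen on C2, and formaldehyde `[CH2:5]=[O:1]`, new by its double bond C5-O1, with two hydrogens on C5. The two barriers told here count from the minimum at the reactant end of the path; in this class one molecule passes through the saddle point; all at B3LYP-D3(BJ)/def2-SVP in the gas phase, the geometries and harmonic frequencies too. Zero-point energy is what a molecule's vibrations keep at absolute zero; a barrier takes in its change from starting point to saddle point. This step's barrier: 55.9 kcal/mol in electronic energy, 53.0 kcal/mol with zero-point energy; the correction is -2.9 kcal/mol. Counted over 90 of the class's steps, the correction has a median of -3.1 kcal/mol; the middle four fifths reach from -4.0 kcal/mol to -2.4 kcal/mol; the step told here lies inside that range. For a further step of the class: its electronic barrier less 3.1 kcal/mol, margin 0.9 kcal/mol: enough in at least four of five counted steps. What the median correction gives here, 52.8 kcal/mol, misses the computed 53.0 kcal/mol by 0.2 kcal/mol: inside the margin.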